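Two bonds have to be made in `CC[N+:6](=[CH2:8])[O-:4].CCN=[C:2]=[S:1]>>CC/N=[C:2]1/[CH2:8][N:6](CC)[O:4][S:1]1`: C8-C2 and O4-S1. Nothing has to be broken outright. C8-N6 drops to a single bond, and C2-S1 drops to a single bond.

Let us read the two partners slowly before we go on. In `CC[N+:6](=[CH2:8])[O-:4]`, N6 bears the formal positive charge and an ethyl group, O4 bears the formal negative charge, and C8 is a methylene end, joined to N6 by a double bond. In `CCN=[C:2]=[S:1]`, C2 stands in the middle of the chain, with a double bond to S1 on one side and a double bond to a nitrogen on the other, and that nitrogen bears the second ethyl group. So the new bonds join the two ends of one partner to the two ends of the carbon-sulfur double bond of the other: C8 goes to C2, and O4 goes to S1.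

The product `CC/N=[C:2]1/[CH2:8][N:6](CC)[O:4][S:1]1` has a five-membered ring. Walking round it we meet C2, C8, N6, O4 and S1, and the nitrogen with the second ethyl group stays outside, on a double bond to C2. Both formal charges are gone from the drawing.

The step drawn here, read from left to right, is a 1,3-dipolar cycloaddition of a nitrone to an isothiocyanate. This way round at the carbon-sulfur double bond is one of several ways in which these two partners could add: at either double bond of the isothiocyanate group, and either way round at each; calculation alone does not settle which way such partners take in an experiment.

Now we walk along the path from the reactant end. Two conventions go in the corner of the board. For energies, unless something else is named, barriers are counted from the complex of the two partners and given in electronic energy, in the gas phase, at B3LYP-D3(BJ)/def2-SVP. For bonds, bond orders are Wiberg bond orders in the IAO basis and charges are IAO charges.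

Where does the transition state lie? 37% of the stretch of the path in which the bonds change lies before the transition state. Let us stand there and look at C8-C2 and O4-S1. At 37% of the stretch of the path in which the bonds change, the electronic energy at B3LYP-D3(BJ)/def2-SVP in the gas phase is 19.5 kcal/mol above the complex of the two partners, with C8-C2 at 1.97 Å (bond order 0.47), O4-S1 at 2.71 Å (0.20). For this saddle point the calculation finds a barrier that comes to 19.5 kcal/mol above the complex of the two partners, in electronic energy at B3LYP-D3(BJ)/def2-SVP in the gas phase. Beside it we write a barrier that comes to 23.2 kcal/mol above the complex of the two partners, in electronic energy at ωB97M-V/def2-TZVP//B3LYP-D3(BJ)/def2-SVP in the gas phase.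

Do C8-C2 and O4-S1 change together or one after the other? Along the path C8-C2 changes before O4-S1. Where along the way does each reach the midpoint of its change? C8-C2 has made half of its change by 37% of the stretch of the path in which the bonds change, and O4-S1 has made half of its change by 60% of that stretch. The path runs in one stage.

We walk on and look again at C8-C2 and O4-S1. At 99% of the stretch of the path in which the bonds change, the electronic energy at B3LYP-D3(BJ)/def2-SVP in the gas phase is 8.7 kcal/mol above the complex of the two partners, with C8-C2 at 1.55 Å (bond order 0.93), O4-S1 at 1.94 Å (0.73). For the reaction as a whole we write down a 7.2 kcal/mol reaction energy between the minima at the two ends of the path, in electronic energy at B3LYP-D3(BJ)/def2-SVP in the gas phase.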